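The forecaster's first thought went to the ring in this step: `C[C:5]1=[C:7](c2ccccn2)[CH2:6]O[CH2:3]1>>C[c:5]1[c:7](-c2ccccn2)[cH:6]o[cH:3]1.[H][H]`. As drawn, from left to right, this step is a loss of dihydrogen from a five-membered ring (a 1,4-elimination across the ring). C3 and C6 each flank the ring oxygen, C5 and C7 carry the double bond, the methyl group stands on C5 and the pyridyl group stands on C7. H3 sits on C3 and H6 sits on C6. The step must break C3-H3 and H6-C6 and form H6-H3.

What has to be known? A sceptic asks three things: how long the breaking bonds are at the transition state, how high the barrier is, and where along the path the saddle point lies. The forecaster pictured both carbon-hydrogen bonds stretching in one motion while H3 and H6 approach each other. The forecaster reasoned that two strong carbon-hydrogen bonds breaking at once should set the height of the barrier. The forecaster judged that the pyridyl group on C7 would support the shift of charge better than the methyl side. C3-H3 should therefore be slightly longer than H6-C6 at the transition state. The forecaster reasoned that the furan ring would return less than the two broken bonds cost. It concluded that the transition state should be central.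

Now the tests, one at a time. Is there a genuine saddle point to discuss? The calculation locates one with a single imaginary frequency of 1586i cm-1. Which motion does that mode carry? Of the stretching of the three forming and breaking bonds in the imaginary mode, H6-H3 makes up 52%. The path has a single stage.

The lengths come next, beginning with the bond on the pyridyl side of the ring. The optimised reactant has H6-C6 measuring 1.11 Å at the reactant end of the path. The saddle point has H6-C6 measuring 1.50 Å at the transition state. The forecast of 1.40 Å for H6-C6 is 0.10 Å shorter than the calculated value and counts as a hit.

The methyl side needs the same check. The optimised reactant has C3-H3 measuring 1.11 Å at the reactant end of the path. The saddle point has C3-H3 measuring 1.52 Å at the transition state. The forecast of 1.42 Å for C3-H3 is 0.10 Å shorter than the calculated value and counts as a hit.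

What of the new bond between the two hydrogens? The saddle point has H6-H3 measuring 1.06 Å, and the path ends with H6-H3 measuring 0.76 Å at the product end of the path.

The height of the climb needs a convention of its own: what follows is enthalpy at ωB97M-V/def2-TZVP on geometries from B3LYP-D3(BJ)/def2-SVP in the gas phase wherever nothing else is named, with each barrier counted from the minimum at the reactant end of the path. Does the answer depend on the functional and the basis set? Keeping the structures of the saddle point and of the minima on both sides as B3LYP-D3(BJ)/def2-SVP gave them, the barrier in enthalpy above the minimum at the reactant end of the path in the gas phase is 46.4 kcal/mol at B3LYP-D3(BJ)/def2-SVP, 51.8 kcal/mol at M06-2X/6-31G(d), 51.2 kcal/mol at M06-2X/def2-TZVP, 49.7 kcal/mol at ωB97X-D/def2-SVP and 49.4 kcal/mol at ωB97M-V/def2-TZVP. The blind forecast of 45.0 kcal/mol for the barrier in enthalpy above the minimum at the reactant end of the path at ωB97M-V/def2-TZVP//B3LYP-D3(BJ)/def2-SVP in the gas phase lies 4.4 kcal/mol under the calculated value.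

Can a surrounding medium move the barrier? Going from the gas phase to the SMD (solvation model based on density) continuum model of acetonitrile at B3LYP-D3(BJ)/def2-SVP, in electronic energy, moves the barrier, counted from the reactant at its lowest located minimum, by 0.1 kcal/mol, which counts as about the same. Going from the gas phase to the SMD (solvation model based on density) continuum model of toluene at B3LYP-D3(BJ)/def2-SVP, in electronic energy, moves the barrier, counted from the reactant at its lowest located minimum, by 0.2 kcal/mol, which counts as about the same. The two ends of the step are then related by a 9.7 kcal/mol reaction energy in enthalpy between the minima at the two ends of the path at ωB97M-V/def2-TZVP//B3LYP-D3(BJ)/def2-SVP in the gas phase.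

There remains the question of position along the path, and it needs a definition before any answer: charges are IAO charges and bond orders are Wiberg bond orders in the IAO basis, at B3LYP-D3(BJ)/def2-SVP. The bonds to the departing hydrogens show H6-C6 with a bond order of 0.47 at the transition state and C3-H3 with a bond order of 0.45, and the new bond shows H6-H3 with a bond order of 0.42. And the carbon skeleton of the ring? There the calculation has C5-C3 with a bond order of 1.24, C6-C7 with a bond order of 1.21 and C7-C5 with a bond order of 1.49.

How far has each bond travelled from its start? H6-C6 has made 50% of its change in bond order, and C3-H3 has made 52% of its change in bond order. H6-H3 has made 42% of its change in bond order. On average the three forming and breaking bonds stand at 48% of their change in bond order. The blind forecast that the transition state would be central holds: the saddle point is central.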